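Start with what the drawing of `C[CH:8](C)[CH2:2][N:1](C#N)[NH2:7]` shows. N1 carries three things: a cyano group, the amino nitrogen N7 with its hydrogens, and the methylene carbon C2. C2 in turn is tied to C8, a carbon bearing one hydrogen and two methyl groups. So the isobutyl chain hangs off a nitrogen that already has a nitrogen neighbour with hydrogens to give away.

The products are `[H]/[N:7]=[N+:1](\C#N)[CH2-:2]` and `C[CH2:8]C`. Reading from one side of the arrow to the other, the bookkeeping is plain. C8-C2 breaks, which frees the isopropyl part from the methylene. N7-H7 breaks, and the hydrogen H7 lands on C8, where C8-H7 forms. That makes propane. What stays is a small fragment drawn with a double bond between N7 and N1, a positive formal charge on N1 and a negative one on C2, the cyano group still in place on N1. One molecule has become two, and one of them is drawn with separated charges.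

A carbon-carbon single bond and a nitrogen-hydrogen bond are given up in the same step, and only one carbon-hydrogen bond is newly made. How high is the climb to the saddle point? And how much does that number depend on the level at which it is evaluated? The saddle point and the minima on both sides of it were optimised once; every other level is an energy evaluation on those same structures. To fix the convention: the level is B3LYP-D3(BJ)/def2-SVP in the gas phase and the energies are given in electronic energy, unless something else is named; a barrier is counted from the minimum at the reactant end of the path.

Take the change of level before the barriers themselves. With the dispersion correction taken out and everything else kept, the effect is this: at B3LYP-D3(BJ)/def2-SVP, in electronic energy, the D3(BJ) dispersion term moves the barrier, counted from the minimum at the reactant end of the path, by 0.6 kcal/mol, which counts as about the same. Next comes a different level with a triple-zeta basis: set against B3LYP-D3(BJ)/def2-SVP, M06-2X/def2-TZVP//B3LYP-D3(BJ)/def2-SVP raises the barrier, counted from the minimum at the reactant end of the path, by 6.8 kcal/mol, both in electronic energy in the gas phase. For the remaining one, set against B3LYP-D3(BJ)/def2-SVP, ωB97M-V/def2-TZVP//B3LYP-D3(BJ)/def2-SVP raises the barrier, counted from the minimum at the reactant end of the path, by 7.5 kcal/mol, both in electronic energy in the gas phase.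

Now the barriers, in the same order. The geometry's own level yields an 85.0 kcal/mol barrier in electronic energy above the minimum at the reactant end of the path at B3LYP-D3(BJ)/def2-SVP in the gas phase. Leaving out the dispersion term, the calculation finds an 85.7 kcal/mol barrier in electronic energy above the minimum at the reactant end of the path at B3LYP/def2-SVP//B3LYP-D3(BJ)/def2-SVP in the gas phase. The third value for this saddle point is a 91.9 kcal/mol barrier in electronic energy above the minimum at the reactant end of the path at M06-2X/def2-TZVP//B3LYP-D3(BJ)/def2-SVP in the gas phase. The fourth is a 92.6 kcal/mol barrier in electronic energy above the minimum at the reactant end of the path at ωB97M-V/def2-TZVP//B3LYP-D3(BJ)/def2-SVP in the gas phase.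

What does the step cost from minimum to minimum? Computed at the geometry's own level, it has a 52.7 kcal/mol reaction energy in electronic energy between the minima at the two ends of the path at B3LYP-D3(BJ)/def2-SVP in the gas phase. The uncorrected variant comes out with a 51.3 kcal/mol reaction energy in electronic energy between the minima at the two ends of the path at B3LYP/def2-SVP//B3LYP-D3(BJ)/def2-SVP in the gas phase. Then there is a 55.3 kcal/mol reaction energy in electronic energy between the minima at the two ends of the path at M06-2X/def2-TZVP//B3LYP-D3(BJ)/def2-SVP in the gas phase. The series closes with a 55.8 kcal/mol reaction energy in electronic energy between the minima at the two ends of the path at ωB97M-V/def2-TZVP//B3LYP-D3(BJ)/def2-SVP in the gas phase.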